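`[H]/N=[C:2](/N[O:9][CH3:6])[N:4](C)N`

C6-N4 forms and C6-O9 breaks in this reaction: `[H]/N=[C:2](/N[O:9][CH3:6])[N:4](C)N>>[H]/N=[C:2](/N[O-:9])[N+:4](C)(N)[CH3:6]`. This step is classed by the bonds that change in it: a carbon-nitrogen bond forms and a carbon-oxygen bond breaks; the other members are steps that start from one molecule, taken from two public data sets and computed anew, that share this pattern. For the class it counts which bonds change and which of them share an atom, nothing else in the molecule; no member has more than 10 non-hydrogen atoms.

The reactant is a neutral open chain. At its centre stands C2, which carries three nitrogens. One of them is joined to C2 by a double bond and bears a hydrogen. The second is joined to C2 by a single bond and bears a hydrogen and O9. The third is N4, which bears a methyl group of its own and an amino group besides its bond to C2. O9 links the second nitrogen to the methyl carbon C6, a methoxy group on nitrogen. Along the chain, two atoms stand between O9 and N4: the second nitrogen and C2. The methyl carbon C6 is the atom that changes partner within the one molecule: C6-O9 breaks and C6-N4 forms in the same step. In the product, C6-N4 is the new bond: N4 bears four groups, namely two methyl groups, the amino group and C2, and carries a formal positive charge. O9, with its one remaining bond to nitrogen, carries a formal negative charge.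

Both barriers count from the minimum at the reactant end of the path, at B3LYP-D3(BJ)/def2-SVP in the gas phase, with geometries and harmonic frequencies of that level; in this class one molecule passes through the saddle point. Zero-point energy is what a molecule's vibrations keep at absolute zero; a barrier takes in its change from starting point to saddle point. -2.0 kcal/mol: that is the correction of this step, whose barrier is 69.0 kcal/mol in electronic energy and 67.0 kcal/mol with zero-point energy. Four in five of 111 counted steps of the class show a correction from -2.2 kcal/mol to -1.4 kcal/mol, median -1.9 kcal/mol; this step's correction lies inside that range. With 1.9 kcal/mol taken off, the electronic barrier met the barrier with zero-point energy within 0.5 kcal/mol in at least four of five counted steps; the same serves for a further step of the class. Checked on this step itself: 67.1 kcal/mol from the rule, 67.0 kcal/mol from the calculation, a distance of 0.1 kcal/mol, inside the margin.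

How often such an estimate holds was counted on some computed cases of the class; for further cases it may hold less often.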